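`CC(C)(C)C=[C:9]=[O:5].O=[C:4]=[CH:6]Br`

A tert-butyl group sits on the carbon next to C9 in `CC(C)(C)C=[C:9]=[O:5]`, and C9 is doubly bonded both to that carbon and to O5. In `O=[C:4]=[CH:6]Br`, C6 bears a bromine and a hydrogen and is doubly bonded to C4, and C4 carries an oxygen of its own. So C9 and C4 are the central carbons of their molecules, O5 is a terminal oxygen, and C6 is a terminal carbon.

Drawn with labels, the step is `CC(C)(C)C=[C:9]=[O:5].O=[C:4]=[CH:6]Br>>CC(C)(C)/C=[C:9]1\[O:5][C:4](=O)[C@@H:6]1Br`.

As drawn, from left to right, this step is a [2+2] cycloaddition of two ketenes to a 4-alkylidene beta-lactone (the diketene type).

What must happen to the bonds? C6-C9 is a new bond and C4-O5 is a new bond, while C6-C4 and C9-O5 each drop to a single bond. The product as drawn holds a four-membered ring with an exocyclic double bond to the carbon that bears the tert-butyl group. Bromine stays on C6, and the second oxygen on C4 stays outside the ring as a carbonyl oxygen.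

How would one expect these changes to run, from the structures alone? The forecaster reasoned that the central carbon of each ketene would be a good acceptor and that the terminal carbon and the oxygen would carry electron density. It expected C6 to reach for C9, and O5 to close onto C4 subsequently. It expected C4 to become an acyl-type cation centre once C6 had pyramidalised. The forecaster argued that the two new bonds would join atoms of very different character, so they should not form in step. It thought that the bromine on C6 would make the charge separation tolerable at that end. It reasoned that the tert-butyl group would push electron density toward C9 and O5 and help O5 to close. The forecaster pictured a path in two stages, with carbon-carbon bonding and then ring closure. It expected the transition state to sit roughly midway along the path. The forecaster judged that this step should not be fast, and it guessed a definite figure for the barrier.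

Now the calculation takes over. The level is B3LYP-D3(BJ)/def2-SVP in the gas phase and the energies are given in electronic energy, unless something else is named; a barrier is counted from the complex of the two partners. By bond order is meant the Wiberg bond order in the IAO basis.

Where do the atoms of the two new bonds stand on the climb? At 3% of the stretch of the path in which the bonds change the electronic energy at B3LYP-D3(BJ)/def2-SVP in the gas phase is 12.5 kcal/mol above the complex of the two partners, with C6-C9 at 2.36 Å (bond order 0.10), C4-O5 at 2.66 Å (0.02).

Where along the path does the saddle point lie? The transition state comes at 31% of the stretch of the path in which the bonds change. The blind forecast that the transition state would be central does not hold: judged by how far the bond changes have come, the transition state is early.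

How high is that saddle point? The calculation finds a barrier in electronic energy above the complex of the two partners at B3LYP-D3(BJ)/def2-SVP in the gas phase that comes to 22.8 kcal/mol. Beside it stands a barrier in electronic energy above the complex of the two partners at ωB97M-V/def2-TZVP//B3LYP-D3(BJ)/def2-SVP in the gas phase that comes to 23.3 kcal/mol. As for the height, the blind forecast of 24.0 kcal/mol for the barrier in electronic energy above the complex of the two partners at B3LYP-D3(BJ)/def2-SVP in the gas phase was 1.2 kcal/mol too high, which counts as a hit.

Do the two new bonds change together or one after the other? C6-C9 is half changed at 30% of the stretch of the path in which the bonds change, and C4-O5 is half changed at 65% of that stretch. The state of the two at the saddle point is the next thing to ask about. C6-C9 is further along than C4-O5 at the transition state. On the sequence of the two bonds, the blind forecast that C6-C9 would change before C4-O5 along the path holds: along the path C6-C9 changes before C4-O5.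

What shape does the path have as a whole? The forecast that the path would run in two stages does not hold: the path has a single stage.

Past the saddle point, the eye goes back to the same two bonds, now inside the ring that is closing. At 76% of the stretch of the path in which the bonds change the electronic energy at B3LYP-D3(BJ)/def2-SVP in the gas phase is 1.9 kcal/mol above the complex of the two partners, with C6-C9 at 1.53 Å (bond order 0.92), C4-O5 at 1.70 Å (0.66). The point at 76% of that stretch is not the path's end: its energy stands 27.9 kcal/mol above the minimum at the product end of the path. The step has a -26.0 kcal/mol reaction energy in electronic energy between the minima at the two ends of the path at B3LYP-D3(BJ)/def2-SVP in the gas phase.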